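`C[C:2](C)=[C:5](O)/[N:1]=[C:3](\C)N`

Two bonds have to be made in this reaction, C5-C3 and C2-N1: `C[C:2](C)=[C:5](O)/[N:1]=[C:3](\C)N>>C[C:2]1(C)[N:1]2[C:5]1(O)[C:3]2(C)N`. What gets broken is the second bond of each double bond: C5-C2 drops to a single bond, and C3-N1 drops to a single bond.

Read the left side with me. C2 carries two methyl groups and stands double-bonded to C5. C5 carries the hydroxyl group and is joined to N1. N1 stands double-bonded to C3, and C3 carries a methyl group and an amino group. So you have an open chain of four atoms, C2, C5, N1, C3, with a double bond at each end of it.

Now the right side. C5 has gained C3 as a neighbour and keeps C2, N1 and the oxygen. N1 has gained C2 and keeps C5 and C3. What has become of the chain? C2, C5 and N1 make one three-membered ring, C3, C5 and N1 make a second, and the two rings share the link between C5 and N1. At the transition state the reacting atoms form a ring of four atoms.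

So what do you want to know? Where does the transition state lie on the path? Do the two new bonds change together, or one after the other? And how high is the climb?

Here is how we count on this walk. Barriers are counted from the minimum at the reactant end of the path; unless something else is named they are given in electronic energy, in the gas phase, at B3LYP-D3(BJ)/def2-SVP. As for the bonds, bond orders are Wiberg bond orders in the IAO basis and charges are IAO charges.

Take the two pairs of atoms that have to meet, C5 with C3 and C2 with N1, and look at them here. 1% into the stretch of the path in which the bonds change, the electronic energy at B3LYP-D3(BJ)/def2-SVP in the gas phase stands at 38.5 kcal/mol above the minimum at the reactant end of the path; C5-C3 is 2.19 Å long (bond order 0.07), C2-N1 is 2.39 Å long (0.09).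

Keep those two pairs in view and go on to the saddle point. Where does it come? The transition state comes at 56% of the stretch of the path in which the bonds change, and judged by how far the bond changes have come, the transition state is late. What do the atoms look like there? 56% into the stretch of the path in which the bonds change, the electronic energy at B3LYP-D3(BJ)/def2-SVP in the gas phase stands at 74.8 kcal/mol above the minimum at the reactant end of the path; C5-C3 is 1.56 Å long (bond order 0.77), C2-N1 is 2.24 Å long (0.41).

How high is that saddle point? The calculation arrives at a barrier in electronic energy above the minimum at the reactant end of the path at B3LYP-D3(BJ)/def2-SVP in the gas phase that comes to 74.8 kcal/mol. Beside it stands a barrier in electronic energy above the minimum at the reactant end of the path at ωB97M-V/def2-TZVP//B3LYP-D3(BJ)/def2-SVP in the gas phase that comes to 73.5 kcal/mol.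

Now to the question of sequence. Do C5-C3 and C2-N1 change together, or one after the other? Along the path C2-N1 lags behind C5-C3. Take a sketch of the path and put in two marks: C5-C3 reaches half of its change at 39% of the stretch of the path in which the bonds change, and C2-N1 reaches half of its change at 62% of that stretch. How many stages do you count on that sketch? The path has a single stage.

Walk on with the same two pairs in view. Where do the new bonds stand at the close of the stretch in which they change? 100% into the stretch of the path in which the bonds change, the electronic energy at B3LYP-D3(BJ)/def2-SVP in the gas phase stands at 57.4 kcal/mol above the minimum at the reactant end of the path; C5-C3 is 1.48 Å long (bond order 0.93), C2-N1 is 1.59 Å long (0.85). At 100% of that stretch the path is not yet at its end: the energy there lies 8.1 kcal/mol above the minimum at the product end of the path. The step comes with a 49.3 kcal/mol reaction energy in electronic energy between the minima at the two ends of the path at B3LYP-D3(BJ)/def2-SVP in the gas phase.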